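The forecaster's first thought on seeing the structures would settle on one ring. That ring stands in the step as drawn: `N#Cc1ccc([C@H:4]2[CH:3]=[CH:2][CH2:5][CH:1]=[CH:11]2)cc1>>N#Cc1ccc(-[c:4]2[cH:3][cH:2][cH:5][cH:1][cH:11]2)cc1.[H][H]`. As drawn, from left to right, this step is a loss of dihydrogen from a cyclohexa-1,4-diene to an arene. C4 bears the cyano-substituted aryl group and H4, while C5 bears H5 and one further hydrogen. C4 is joined to C3 and C11, and C5 is joined to C2 and C1, so each of these two carbons lies between the two drawn double bonds of the ring. The bond H4-H5 forms, and H4-C4 and C5-H5 break.

The forecaster pictured both hydrogens leaving in one event, with the double bonds of the ring shifting into the arene. It reasoned that the gain of the arene would drive the step. It argued that both carbon-hydrogen bonds would have to be well on the way to breaking before that gain and the new bond between the hydrogens paid anything back. The aryl group on C4 should ease the barrier somewhat. The forecaster thought that C4 would carry radical-like or partly charged character on the way up, stabilised by the aryl ring and its cyano group. H4-C4 should therefore stretch somewhat further than C5-H5, and that would leave the two bonds slightly out of step. The forecaster assumed that the ring would hold the two hydrogens nearly in place. It concluded that the transition state would be central, neither early nor late.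

The energies come next. For these, unless something else is named, an energy here is an electronic energy at ωB97X-D/def2-SVP on geometries from B3LYP-D3(BJ)/def2-SVP in the gas phase, and a barrier is counted from the minimum at the reactant end of the path. For the climb out of `N#Cc1ccc(C2C=CCC=C2)cc1`, the calculation gives a barrier of 50.4 kcal/mol in electronic energy above the minimum at the reactant end of the path at ωB97X-D/def2-SVP//B3LYP-D3(BJ)/def2-SVP in the gas phase. The blind forecast of 44.0 kcal/mol for the barrier in electronic energy above the minimum at the reactant end of the path at ωB97X-D/def2-SVP//B3LYP-D3(BJ)/def2-SVP in the gas phase lies 6.4 kcal/mol under the calculated value. The energy balance of the step comes to a reaction energy of -1.0 kcal/mol in electronic energy between the minima at the two ends of the path at ωB97X-D/def2-SVP//B3LYP-D3(BJ)/def2-SVP in the gas phase.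

The geometry of the two bonds to hydrogen is the next question. The optimised structures start from H4-C4 at 1.11 Å at the reactant end of the path and C5-H5 at 1.11 Å. Next comes H4-C4 at 1.50 Å at the transition state. The forecast of 1.53 Å for H4-C4 is 0.03 Å longer than the calculated value and counts as a hit. On the other side of the ring stands C5-H5 at 1.46 Å. The forecast of 1.47 Å for C5-H5 is 0.01 Å longer than the calculated value and counts as a hit. The new bond between the hydrogens shows H4-H5 at 1.05 Å, and the path closes with H4-H5 at 0.76 Å at the product end of the path.

Geometry alone leaves the electronic side of the step open. For that side, by bond order is meant the Wiberg bond order in the IAO basis, by charge the IAO charge, at B3LYP-D3(BJ)/def2-SVP. The two bonds to hydrogen that break show an H4-C4 bond order of 0.46 at the transition state and a C5-H5 bond order of 0.49, and the bond between the hydrogens shows an H4-H5 bond order of 0.40. Around the aryl-bearing carbon the ring has a C4-C3 bond order of 1.15 and a C4-C11 bond order of 1.16. Around the opposite carbon it has a C2-C5 bond order of 1.17 and a C5-C1 bond order of 1.17. The two drawn double bonds stand at a C3-C2 bond order of 1.73 and a C1-C11 bond order of 1.72.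

The course of these changes along the path is the last matter. Along the path the bonds change in one stage, and along the path H4-C4 and C5-H5 change together. H4-C4 stands at 50% of its change in bond order at the transition state, and C5-H5 stands at 48% of its change in bond order. H4-H5 stands at 40% of its change in bond order. The three forming and breaking bonds have made 46% of their change in bond order on average. The blind forecast that the transition state would be central holds: this is a central transition state.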